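`Cl[C:7]1=[C:1](c2ccccc2)[O:5][C:10](=[O:2])[C:8]1=[O:9]>>[O+:2]#[C-:10].Cl[C:7]([C:1](c1ccccc1)=[O:5])=[C:8]=[O:9]`

`CCOC(=O)[C:7]1=[C:1](c2ccccc2)[O:5][C:10](=[O:2])[C:8]1=[O:9]>>CCOC(=O)[C:7]([C:1](c1ccccc1)=[O:5])=[C:8]=[O:9].[C-:10]#[O+:2]`

One class holds both reactions shown: taken from left to right as drawn, either one is a loss of carbon monoxide from a furan-2,3-dione to an alpha-oxoketene.

In the chloro member and the ethoxycarbonyl member alike, the left-hand side is one molecule built on the same five-membered ring of C1, O5, C10, C8 and C7, with a phenyl group on C1, the carbonyl oxygen O2 on C10 and the carbonyl oxygen O9 on C8. The right-hand side of each reaction holds two molecules: carbon monoxide, made up of C10 and O2, and an open chain in which C7 carries a ketene unit through C8 and O9 and a phenyl ketone unit through C1 and O5. Two bonds break, O5-C10 and C10-C8. These are the two bonds that tie C10 into the ring, so the ring is gone on the right-hand side. No new bond links two atoms that stand apart on the left-hand side. In the drawing, O5-C1 rises to a double bond, C8-C7 rises to a double bond, C7-C1 drops to a single bond, and C10-O2 rises to a triple bond. The one group changed is the group on C7: a chloro group in the chloro member, an ethoxycarbonyl group in the ethoxycarbonyl member. On both sides of each reaction it is bonded directly to C7, an atom of C8-C7 and of C7-C1. That places it next to C8, an end of the broken C10-C8 bond.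

The structures of reactants and products were optimised once, at B3LYP-D3(BJ)/def2-SVP, and their harmonic frequencies come from that level too; two reaction energies within 1.0 kcal/mol of each other are too close to call; otherwise the more negative one is named as the lower; the level B3LYP-D3(BJ)/def2-SVP and the gas phase are common to the four reaction energies; either member's reaction energy is a difference between the separate, relaxed molecules of the two sides: right-hand side less left-hand side; in the free energies the temperature is 298.15 K and each molecule is an ideal gas at 1 atm; where one molecule becomes two, vibration is traded for the free motion of a further molecule, and the entropy so gained puts the reaction energy in free energy below the electronic one.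

The chloro member's reaction energy in electronic energy amounts to 29.1 kcal/mol, the ethoxycarbonyl member's to 22.0 kcal/mol: the ethoxycarbonyl member is lower in reaction energy by 7.1 kcal/mol.

In free energy, 13.7 kcal/mol is computed as the reaction energy of the chloro member, 6.1 kcal/mol as that of the ethoxycarbonyl member: a difference of 7.6 kcal/mol, and the ethoxycarbonyl member lies lower.

The ethoxycarbonyl member's reaction energy less the chloro member's equals the energy of an exchange on paper, in which the ethoxycarbonyl member's reaction runs forwards and the chloro member's backwards.

Between electronic energy and free energy the shifts in reaction energy are -15.4 kcal/mol for the chloro member, -15.9 kcal/mol for the ethoxycarbonyl member; that takes the difference from -7.1 kcal/mol to -7.6 kcal/mol: a change of 0.5 kcal/mol.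

Within the class (341 counted pairs from 235 reactions), a pair's difference changes by a median of 0.3 kcal/mol, against 15.7 kcal/mol for a reaction energy alone, both as sizes; in eight pairs out of ten the change is 0.6 kcal/mol or less; a lower member is named in electronic energy in 196 pairs; in free energy that member stays lower in 188, gives way in none, and the call is too close in 8; that count includes this pair.

Given a further pair from this class, estimate the difference in free energy by the one in electronic energy; eight times out of ten the two lie within 0.6 kcal/mol; the ranking is kept in 188 of 196 ranked pairs; one reaction energy alone shifts by 15.7 kcal/mol in the median, at least double the 0.3 kcal/mol of a difference; the 0.6 kcal/mol reflects how the differences scatter, not how accurate the harmonic treatment is.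

Carried over unchanged, this pair's difference would be off by 0.5 kcal/mol, within the 0.6 kcal/mol allowed; and the ethoxycarbonyl member keeps the lower reaction energy from electronic energy to free energy.

How often such an estimate holds was counted on some computed cases of the class; for further cases it may hold less often.

With the geometries unchanged, a better level, ωB97M-V/def2-TZVP, gives electronic reaction energies of +19.8 kcal/mol for the chloro member and +12.2 kcal/mol for the ethoxycarbonyl member. In free energy that makes -3.7 kcal/mol for the ethoxycarbonyl member, which is downhill, not uphill.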